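Notes to self on the ring opening of `[H]/N=C1\C[C:3](C)(N)[C:6]1(C)[OH:2]` to `[H]/N=C(\CC(C)N)C(C)=O`. The forecaster could see the two drawn structures, the list of bonds that change, the method and the medium. It could see no energy, no optimised geometry and no bond order.

What the drawings say: the reactant is a four-membered carbon ring. One ring carbon carries the imine, the next is a methylene, then comes C3 with a methyl and an amino group, then C6 with a methyl and the hydroxyl group O2-H2. In the labelled form the step is `[H]/N=C1\C[C:3](C)(N)[C:6]1(C)[OH:2]>>[H]/N=C(\C[CH:3](C)N)[C:6](C)=[O:2]`. C3-C6 breaks, O2-H2 breaks, C3-H2 forms, and C6-O2 rises to a double bond. The product is an open chain with a ketone at C6 next to the imine carbon.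

The forecaster reasoned that opening the small ring, making a carbonyl and putting it in conjugation with the imine should all push the reaction forward. It also thought that the imine next to C6 would ease the cleavage. Against this, the forecaster judged a hydrogen shift from oxygen to carbon across so small a ring of reacting atoms to be intrinsically costly, since the hydrogen would have to travel a bent path. The amino group on C3 was expected to give the receiving carbon no real help. The forecaster reasoned toward its barrier by weighing the cost of the shift against the push from ring opening. For the geometry, the forecaster pictured the ring bond as clearly stretched and expected the hydrogen to sit roughly midway between oxygen and carbon. As to position on the path, the forecaster concluded that the transition state would be central.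

Now the calculation, geometry to begin with. The reacting atoms O2, H2, C3 and C6 form a ring of four atoms at the saddle point. The ring bond starts with C3-C6 measuring 1.59 Å at the reactant end of the path, and the saddle point has C3-C6 measuring 2.06 Å at the transition state. For this distance, the forecast of 2.05 Å for C3-C6 came out 0.01 Å too short, which counts as a hit. The incoming hydrogen shows C3-H2 measuring 1.60 Å, on its way to C3-H2 measuring 1.10 Å at the product end of the path. The blind forecast of 1.50 Å for C3-H2 at the transition state came out 0.10 Å too short, which counts as a hit. The hydroxyl bond goes from O2-H2 measuring 0.97 Å at the reactant end of the path to O2-H2 measuring 1.31 Å at the transition state.

Next question: how far along is each bond? A convention is needed here: by bond order is meant the Wiberg bond order in the IAO basis, by charge the IAO charge, at B3LYP-D3(BJ)/def2-SVP. By that count, O2-H2 has covered 68% of the way to its product bond order at the transition state, and C3-C6 has covered 58% of the way to its product bond order. For the new bond, C3-H2 has covered 17% of the way to its product bond order. Over the set, the three forming and breaking bonds have made 48% of their change in bond order on average. On where the saddle point lies, the blind forecast that the transition state would be central holds: this is a central transition state.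

Finally the height. Convention for energies: the level is M06-2X/def2-TZVP//B3LYP-D3(BJ)/def2-SVP in the gas phase and the energies are given in electronic energy, unless something else is named; a barrier is counted from the minimum at the reactant end of the path. The product end comes with a reaction energy of -15.0 kcal/mol in electronic energy between the minima at the two ends of the path at M06-2X/def2-TZVP//B3LYP-D3(BJ)/def2-SVP in the gas phase. The climb to the saddle point comes out as a 77.8 kcal/mol barrier in electronic energy above the minimum at the reactant end of the path at M06-2X/def2-TZVP//B3LYP-D3(BJ)/def2-SVP in the gas phase. Regarding that number, the blind forecast of 36.0 kcal/mol for the barrier in electronic energy above the minimum at the reactant end of the path at M06-2X/def2-TZVP//B3LYP-D3(BJ)/def2-SVP in the gas phase came out 41.8 kcal/mol too low.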